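Look at what sits on the atoms that react. In formic acid, `O[CH:3]=[O:1]`, C3 carries a hydrogen and a hydroxyl group and is double-bonded to O1. In the imine of acetone, `C[C:9](C)=[NH:2]`, C9 carries two methyl groups and is double-bonded to N2, and N2 carries a hydrogen. You can now read the whole step as drawn: `O[CH:3]=[O:1].C[C:9](C)=[NH:2]>>C[C:9]1(C)[O:1][CH:3](O)[NH:2]1`. The steps of one class all share one pattern of changing bonds between the same elements; in this step a carbon-nitrogen bond forms, a carbon-oxygen bond forms, a carbon-nitrogen double bond becomes a single bond and a carbon-oxygen double bond becomes a single bond; the members are steps that start from two molecules, taken from a public data set and computed anew. For the class it counts which bonds change and which of them share an atom, nothing else in the molecules; no member has more than 9 non-hydrogen atoms.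

What do you see change between the labelled atoms? Two new bonds form, each between one partner and the other. N2-C3 forms, joining the imine nitrogen to the acid carbon. C9-O1 forms, joining the imine carbon to the carbonyl oxygen of the acid. And the two double bonds? C3-O1 drops to a single bond, and C9-N2 drops to a single bond. What do the reacting atoms make at the saddle point? There, N2, C3, O1 and C9 form a ring of four atoms. Now turn to the product, `C[C:9]1(C)[O:1][CH:3](O)[NH:2]1`. What is new in it is a ring of four atoms, closed by the two new bonds. C9 now bears O1, N2 and its two methyl groups, and C3 bears O1, N2, its hydroxyl group and its hydrogen.

The geometries come from B3LYP-D3(BJ)/def2-SVP; the barriers, electronic energies in the gas phase, count from the separated molecules. This step's barrier is 49.8 kcal/mol at B3LYP/def2-SVP and 45.1 kcal/mol at B3LYP-D3(BJ)/def2-SVP: it moves by -4.7 kcal/mol. The class's own record, 88 steps computed alike: a median move of -4.7 kcal/mol, eight of ten from -5.9 kcal/mol to -3.9 kcal/mol: this step lies inside that span. What carries over to a next step computed alike is the barrier at B3LYP/def2-SVP plus the class's median, with an allowance of 1.2 kcal/mol, as an estimate of the barrier at B3LYP-D3(BJ)/def2-SVP: of the steps counted, eight of ten or more bear that out. If nothing is added, this step's barrier at B3LYP/def2-SVP is 4.7 kcal/mol off the one at B3LYP-D3(BJ)/def2-SVP; the class's median added gives a sum of 45.1 kcal/mol, 0.0 kcal/mol away: within the allowance. This step is itself among the 88 steps counted.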